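On seeing `COC[C@@H:3]([OH:9])[CH2:4][OH:8]`, the forecaster thought of a fragmentation in which all the changes happen at once. The drawn reaction is `COC[C@@H:3]([OH:9])[CH2:4][OH:8]>>COC[CH:3]=[O:9].[O:8]=[CH2:4].[H][H]`. The reactant is a diol with hydroxyl groups on the neighbouring carbons C3 and C4; C3 also bears a methoxymethyl group and one hydrogen, C4 bears two hydrogens. Between the drawn structures, O9-H9 breaks, O8-H8 breaks and C3-C4 breaks, while H9-H8 forms. C3-O9 rises to a double bond, and C4-O8 rises to a double bond as well. The products are `COC[CH:3]=[O:9]`, `[CH2:4]=[O:8]` and `[H][H]`. The six reacting atoms H9, O9, C3, C4, O8 and H8 form a ring at the transition state.

The forecaster reasoned that no separation of charge would be needed in such a ring. It reasoned that the cost should lie in bringing the two oxygen-bound hydrogens close enough to bond while the carbon-carbon bond would still be partly intact. The forecaster judged such a step to be intrinsically costly, and it expected the substituents to matter only modestly. The forecaster thought that the methoxymethyl group would lend the developing carbonyl group at C3 a slight stabilisation. From these considerations the forecaster guessed its barrier. For the geometry, the forecaster expected the new bond between the two hydrogens to be advanced but still stretched. It expected the oxygen-hydrogen bond at O8 to be about as much broken as intact. The forecaster reasoned that bond making and bond breaking would balance, so it expected a central transition state.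

The geometry comes next. The calculation gives O9-H9 at 0.96 Å in the reactant as the data set optimised it and O8-H8 at 0.96 Å, beside C3-C4 at 1.52 Å. At the saddle point the calculation gives 0.89 Å for H9-H8 and 1.35 Å for O9-H9 and 2.13 Å for C3-C4 and 1.37 Å for O8-H8 at the transition state. The product side of the calculation has H9-H8 at 0.75 Å in the products as the data set optimised them together. The vibrational analysis of the saddle point gives a single imaginary frequency of 1689i cm-1.

How far has each bond come at the saddle point? For what follows, the bond orders are of Wiberg's kind, in the IAO basis and the charges are IAO charges, at B3LYP-D3(BJ)/def2-SVP on the data set's geometries. The calculation gives H9-H8 with a bond order of 0.48 at the transition state, and for the two bonds from oxygen to hydrogen it gives O9-H9 with a bond order of 0.34 and O8-H8 with a bond order of 0.33. On the carbon-carbon bond, the bond order of O9-H9 at the transition state, 0.34, and that of C3-C4, 0.37, are about the same. The two carbon-oxygen bonds appear in the calculation as C3-O9 with a bond order of 1.51 at the transition state and C4-O8 with a bond order of 1.53. Expressed as shares of the change, H9-H8 has made 49% of its change in bond order, and C3-C4 has made 63% of its change in bond order. For the two hydroxyl bonds, O9-H9 has made 59% of its change in bond order, and O8-H8 has made 61% of its change in bond order. As an average, the four forming and breaking bonds have made 58% of their change in bond order on average. The calculation also yields a synchronicity of 0.95 at the transition state.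

The charges describe the two hydrogens. In the reactant the calculation gives H9 with a charge of 0.35 e in the reactant as the data set optimised it and H8 with a charge of 0.34 e. At the saddle point it gives H9 with a charge of 0.10 e at the transition state and H8 with a charge of 0.09 e. The oxygens there appear as O9 with a charge of -0.34 e and O8 with a charge of -0.35 e.

With the geometry in hand, the question is how high the saddle point lies. For the energies, the level is ωB97X-D3/def2-TZVP in the gas phase and the energies are given in electronic energy, unless something else is named; a barrier is counted from the reactant as the data set optimised it. The energies at ωB97X-D3/def2-TZVP are those of the data set of Grambow, Pattanaik and Green; the set checked that the motion of the imaginary mode fits the bonds that change and reports no path followed down from the saddle point; bond orders, charges and any energy named at B3LYP-D3(BJ)/def2-SVP are ours, on the data set's geometries. The calculation gives a 104.7 kcal/mol barrier in electronic energy at ωB97X-D3/def2-TZVP in the gas phase (above the reactant as the data set optimised it). For the balance of the two sides it gives a reaction energy of 45.2 kcal/mol in electronic energy at ωB97X-D3/def2-TZVP in the gas phase (between the two sides as the data set optimised them). For the back reaction it gives a reverse barrier of 59.5 kcal/mol in electronic energy at ωB97X-D3/def2-TZVP in the gas phase (above the products as the data set optimised them together, as one complex).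

The verdicts are taken guess by guess. On the barrier, the blind forecast of 65.0 kcal/mol for the barrier in electronic energy at ωB97X-D3/def2-TZVP in the gas phase (above the reactant as the data set optimised it) came out 39.7 kcal/mol too low. On the new bond between the hydrogens, the blind forecast of 1.05 Å for H9-H8 at the transition state came out 0.16 Å too long. On the hydroxyl bond at C4, the forecast of 1.35 Å for O8-H8 came out 0.02 Å too short, which counts as a hit. On the look of the saddle point, the blind forecast that the transition state would be central holds: the saddle point is central.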